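Let us put the step on the board: `C[CH:7]1N(O)[C:1]1(C)[NH2:9].[O:4]=[CH2:5]>>[H]/[N:9]=[C:1](/C)N(O)[CH:7](C)[CH2:5][OH:4]`. Two bonds have to form, C7-C5 and O4-H9, and two have to break, C7-C1 and N9-H9. C1-N9 rises to a double bond and C5-O4 drops to a single bond.

We read the left side with care. C7, C1 and the nitrogen bearing the hydroxyl group make up a three-membered ring. C1 carries a methyl group and the amino nitrogen N9, and C7 carries a methyl group of its own. The ring opens at C7-C1, and the ring nitrogen stays bonded to both carbons. H9 passes from N9 to O4, and C5 of `[CH2:5]=[O:4]` attaches at C7. All of this happens in the same step: at the saddle point the reacting atoms form a ring of six atoms, C7, C5, O4, H9, N9 and C1.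

We have that saddle point and the minima on both sides as optimised at B3LYP-D3(BJ)/def2-SVP in the gas phase, and every other level we look at is a single point on those geometries. How high is the barrier, then, and how far does the number differ from one level to the next? Which way does each shift go?

Energies are given in electronic energy at B3LYP-D3(BJ)/def2-SVP in the gas phase, unless something else is named, and a barrier is counted from the separated molecules. We begin with the level that shares the basis set of the geometry's own: in electronic energy in the gas phase, the change from B3LYP-D3(BJ)/def2-SVP to B3LYP/def2-SVP//B3LYP-D3(BJ)/def2-SVP raises the barrier, counted from the separated molecules, by 6.3 kcal/mol. Now a level that differs in both functional and basis set: in electronic energy in the gas phase, the change from B3LYP-D3(BJ)/def2-SVP to M06-2X/def2-TZVP//B3LYP-D3(BJ)/def2-SVP raises the barrier, counted from the separated molecules, by 8.6 kcal/mol.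

Now the barriers themselves, for this one saddle point: the barrier in electronic energy above the separated molecules in the gas phase, always with the saddle point and the minima on both sides as optimised at B3LYP-D3(BJ)/def2-SVP, comes to 22.4 kcal/mol at B3LYP-D3(BJ)/def2-SVP, 28.7 kcal/mol at B3LYP/def2-SVP and 31.1 kcal/mol at M06-2X/def2-TZVP.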